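`C[Si](C)(C)O[CH2:5][CH2:2][Se@@:3](C)=[O:6]`

Notes for later, the selenium step. C5 holds H5 and the trimethylsilyloxy group, and it is bonded to C2, a methylene carbon. C2 is in turn bonded to Se3, which carries a methyl group and the oxygen O6. As drawn: `C[Si](C)(C)O[CH2:5][CH2:2][Se@@:3](C)=[O:6]>>C[Se:3][OH:6].C[Si](C)(C)O[CH:5]=[CH2:2]`. H5 has to travel from C5 to O6. The H5-O6 bond forms, the H5-C5 bond breaks and the C2-Se3 bond breaks, and C5-C2 rises to a double bond while Se3-O6 drops to a single bond.

The step drawn here, read from left to right, is a selenoxide syn elimination.

The forecaster reasoned that the basic oxygen O6 was held right next to H5, and that the selenium-carbon bond was weak. It reasoned that the lone pair of the silyloxy oxygen should ease the step at C5. It expected a barrier somewhat below that of a plain alkyl selenoxide. The forecaster judged the new oxygen-hydrogen bond and the new pi bond to be a net gain. It expected conjugation of the silyloxy oxygen with the new double bond to add stability. It concluded that the step should end downhill, even with one molecule splitting into two.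

Now for the height of the climb. Energies are given in electronic energy at ωB97M-V/def2-TZVP//B3LYP-D3(BJ)/def2-SVP in the gas phase, unless something else is named, and a barrier is counted from the reactant at its lowest located minimum. The calculation finds a barrier in electronic energy above the reactant at its lowest located minimum at ωB97M-V/def2-TZVP//B3LYP-D3(BJ)/def2-SVP in the gas phase that comes to 30.3 kcal/mol. On the barrier: the blind forecast of 19.0 kcal/mol for the barrier in electronic energy above the reactant at its lowest located minimum at ωB97M-V/def2-TZVP//B3LYP-D3(BJ)/def2-SVP in the gas phase was 11.3 kcal/mol too low.

Next, the kind of energy. With zero-point energy included, the step carries a barrier in electronic energy with zero-point energy above the reactant at its lowest located minimum at ωB97M-V/def2-TZVP//B3LYP-D3(BJ)/def2-SVP in the gas phase that comes to 26.5 kcal/mol. Enthalpy comes next, with a barrier in enthalpy above the reactant at its lowest located minimum at ωB97M-V/def2-TZVP//B3LYP-D3(BJ)/def2-SVP in the gas phase that comes to 26.5 kcal/mol. Harmonic free energy then gives a barrier in free energy (harmonic, 1 atm) above the reactant at its lowest located minimum at ωB97M-V/def2-TZVP//B3LYP-D3(BJ)/def2-SVP in the gas phase that comes to 25.9 kcal/mol. The treatment of low modes after Grimme places each vibration's entropy between that of a harmonic oscillator and that of a free rotor, closer to the rotor the softer the vibration, while zero-point energy and enthalpy stay harmonic. That treatment gives a barrier in free energy (low modes after Grimme, 1 atm) above the reactant at its lowest located minimum at ωB97M-V/def2-TZVP//B3LYP-D3(BJ)/def2-SVP in the gas phase that comes to 26.3 kcal/mol. Changing the standard state, the harmonic treatment arrives at a barrier in free energy (harmonic, 1 M) above the reactant at its lowest located minimum at ωB97M-V/def2-TZVP//B3LYP-D3(BJ)/def2-SVP in the gas phase that comes to 25.9 kcal/mol. The low-mode treatment, for its part, arrives at a barrier in free energy (low modes after Grimme, 1 M) above the reactant at its lowest located minimum at ωB97M-V/def2-TZVP//B3LYP-D3(BJ)/def2-SVP in the gas phase that comes to 26.3 kcal/mol.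

Now the level of theory, same structures throughout: on the geometries optimised at B3LYP-D3(BJ)/def2-SVP, the saddle point's and those of the minima on both sides, the barrier in electronic energy above the reactant at its lowest located minimum in the gas phase comes to 22.0 kcal/mol at B3LYP-D3(BJ)/def2-SVP, 23.2 kcal/mol at B3LYP/6-31G(d), 29.1 kcal/mol at M06-2X/6-31G(d), 26.1 kcal/mol at PBE0-D3(BJ)/def2-TZVP and 30.3 kcal/mol at ωB97M-V/def2-TZVP. Taking the shifts one at a time, in electronic energy in the gas phase, the change from B3LYP-D3(BJ)/def2-SVP to B3LYP/6-31G(d)//B3LYP-D3(BJ)/def2-SVP raises the barrier, counted from the reactant at its lowest located minimum, by 1.2 kcal/mol. Next, in electronic energy in the gas phase, the change from B3LYP-D3(BJ)/def2-SVP to PBE0-D3(BJ)/def2-TZVP//B3LYP-D3(BJ)/def2-SVP raises the barrier, counted from the reactant at its lowest located minimum, by 4.1 kcal/mol. And for the third comparison, in electronic energy in the gas phase, the change from B3LYP-D3(BJ)/def2-SVP to M06-2X/6-31G(d)//B3LYP-D3(BJ)/def2-SVP raises the barrier, counted from the reactant at its lowest located minimum, by 7.1 kcal/mol.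

Solvent models come last, and going from the gas phase to a conductor-like polarizable continuum model of acetonitrile at B3LYP-D3(BJ)/def2-SVP, in electronic energy, raises the barrier, counted from the reactant at its lowest located minimum, by 1.8 kcal/mol. Then, going from the gas phase to the SMD (solvation model based on density) continuum model of acetonitrile at B3LYP-D3(BJ)/def2-SVP, in electronic energy, raises the barrier, counted from the reactant at its lowest located minimum, by 1.8 kcal/mol. For the other solvent, going from the gas phase to a conductor-like polarizable continuum model of toluene at B3LYP-D3(BJ)/def2-SVP, in electronic energy, moves the barrier, counted from the reactant at its lowest located minimum, by 0.9 kcal/mol, which counts as about the same. Finally, going from the gas phase to the SMD (solvation model based on density) continuum model of toluene at B3LYP-D3(BJ)/def2-SVP, in electronic energy, moves the barrier, counted from the reactant at its lowest located minimum, by 1.0 kcal/mol, which counts as about the same.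

Where does the step lead? The path shows a reaction energy of -9.0 kcal/mol in electronic energy between the minima at the two ends of the path at B3LYP-D3(BJ)/def2-SVP in the gas phase. It also shows a reaction energy of -5.6 kcal/mol in electronic energy between the minima at the two ends of the path at ωB97M-V/def2-TZVP//B3LYP-D3(BJ)/def2-SVP in the gas phase. The two sides have a reaction energy of 1.3 kcal/mol in electronic energy between the separate, relaxed molecules of the two sides at ωB97M-V/def2-TZVP//B3LYP-D3(BJ)/def2-SVP in the gas phase. The blind forecast of -14.0 kcal/mol for the reaction energy in electronic energy between the separate, relaxed molecules of the two sides at ωB97M-V/def2-TZVP//B3LYP-D3(BJ)/def2-SVP in the gas phase was 15.3 kcal/mol too low.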